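`C/[CH:8]=[CH:7]/N.[H]/[N:6]=[CH:5]\N`

Let me start from the drawing. One partner has a double bond between C7 and C8. C7 carries an amino group. C8 carries a methyl group. The other partner has a double bond between C5 and N6. C5 carries an amino group, and N6 carries a hydrogen. I write the reaction down: `C/[CH:8]=[CH:7]/N.[H]/[N:6]=[CH:5]\N>>C[CH:8]1[CH:5](N)[NH:6][CH:7]1N`. I count two new bonds. C8-C5 forms and C7-N6 forms. C7-C8 drops to a single bond, and C5-N6 drops to a single bond. The drawn product has a ring of four atoms. In that ring N6 sits between C5 and C7, and C8 sits between them on the other side.

What should happen, from these structures alone? The forecaster reasoned that C8 would be strongly nucleophilic. It thought that C5 would be a weak electrophilic site because its own amino group would donate into the double bond to N6. It expected C8 to attack C5 first. That attack should push electron density onto N6 and leave C7 as a cationic center stabilized by its amino group. N6 should then swing onto C7 and close the ring. The forecaster concluded that C8-C5 would change before C7-N6. The forecaster pictured one transition state on a path in two stages. It judged that the transition state would be central because one bond would be well on and the other hardly begun there. It reasoned that the weak electrophile would push the barrier up and that the donor strength of the other partner would pull it down.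

Now I turn to the calculation. I fix my terms. Barriers are counted from the complex of the two partners; unless something else is named they are given in electronic energy, in the gas phase, at B3LYP-D3(BJ)/def2-SVP. The bond orders are of Wiberg's kind, in the IAO basis.

I watch C8-C5 and C7-N6 now. 25% into the stretch of the path in which the bonds change, the electronic energy at B3LYP-D3(BJ)/def2-SVP in the gas phase stands at 55.8 kcal/mol above the complex of the two partners; C8-C5 is 2.13 Å long (bond order 0.22), C7-N6 is 2.18 Å long (0.16).

Where does the transition state lie? The transition state comes at 35% of the stretch of the path in which the bonds change. The blind forecast that the transition state would be central does not hold: judged by how far the bond changes have come, the transition state is early.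

The calculation gives this saddle a 59.4 kcal/mol barrier in electronic energy above the complex of the two partners at B3LYP-D3(BJ)/def2-SVP in the gas phase. Beside it stands a 59.7 kcal/mol barrier in electronic energy above the complex of the two partners at ωB97M-V/def2-TZVP//B3LYP-D3(BJ)/def2-SVP in the gas phase. Concerning the height of the saddle, the blind forecast of 33.0 kcal/mol for the barrier in electronic energy above the complex of the two partners at B3LYP-D3(BJ)/def2-SVP in the gas phase was 26.4 kcal/mol too low.

Do the two new bonds change together or one after the other? C8-C5 is half changed at 37% of the stretch of the path in which the bonds change, and C7-N6 is half changed at 44% of that stretch. The blind forecast that C8-C5 would change before C7-N6 along the path has the numbers leaning in its favor: they put C8-C5 ahead, though not by enough on every measure for a firm call. The forecast that the path would run in two stages does not hold: the path has a single stage.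

Then I return to C8-C5 and C7-N6. 95% into the stretch of the path in which the bonds change, the electronic energy at B3LYP-D3(BJ)/def2-SVP in the gas phase stands at 18.2 kcal/mol above the complex of the two partners; C8-C5 is 1.62 Å long (bond order 0.92), C7-N6 is 1.69 Å long (0.87). At 95% of that stretch the path is not yet at its end: the energy there lies 15.2 kcal/mol above the minimum at the product end of the path. The whole step has a 3.0 kcal/mol reaction energy in electronic energy between the minima at the two ends of the path at B3LYP-D3(BJ)/def2-SVP in the gas phase.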